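Here is the step, `Fc1c(F)c(F)c(/[N:6]=[CH:5]/[C:2]2=[C:8]([CH3:7])CCC2)c(F)c1F>>Fc1c(F)c(F)c([NH:6]/[CH:5]=[C:2]2/CCC[C:8]2=[CH2:7])c(F)c1F`: what happens in it, how high is its barrier, and what does its transition state look like?

On seeing the structures, the forecaster thought that the chain from C7 through C8, C2 and C5 to N6 would close around H7 into one cyclic array. The forecaster pictured a pericyclic transition state for this array, and it reasoned that the hydrogen would have to travel a long distance. The forecaster argued that this journey would cost conjugation at the transition state, and it thought that both burdens would push the barrier up. It reasoned that the imine nitrogen and its polarized double bond should lower the barrier somewhat compared with an all-carbon chain. The forecaster assumed that the rigid five-membered ring would hold the methyl group close to the chain. Bringing a methyl hydrogen toward the lone pair of nitrogen should still carry a cost. The forecaster concluded with a figure for the barrier.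

The forecaster reasoned that hydrogen shifts of this sort should be rather symmetric. It pictured H7 roughly midway between C7 and N6 at the transition state, and it judged that position central. The forecaster expected H7-N6 to be the shorter of the two bonds to H7 at that point, since a nitrogen-hydrogen bond should be shorter at equilibrium than a carbon-hydrogen bond.

Now let us turn to the calculation.

As drawn, from left to right, this step is a [1,5] sigmatropic shift of hydrogen from a methyl group, cis to the imine carbon and facing the lone pair of nitrogen, to the nitrogen of a 1-azadiene, giving a dienamine.

Start with the drawing. The reactant holds a five-membered ring. C2 and C8 are neighbours in that ring, joined by a double bond. C8 carries the methyl carbon C7, C2 carries the imine carbon C5, and C5 is double-bonded to N6, which bears the pentafluorophenyl ring. H7-C7 breaks and H7-N6 forms. C7-C8 rises to a double bond, and so does C2-C5, while C8-C2 and C5-N6 each drop to a single bond.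

The path opens with H7-C7 at 1.10 Å at the reactant end of the path, and it closes with H7-N6 at 1.02 Å at the product end of the path. Along the path the bonds change in one stage. The saddle point between these ends has a single imaginary frequency of 1833i cm-1. Of the stretching of the two forming and breaking bonds in the imaginary mode, H7-N6 makes up 53%.

How high is that saddle point? Energies are given in electronic energy at ωB97M-V/def2-TZVP//B3LYP-D3(BJ)/def2-SVP in the gas phase and a barrier is counted from the reactant at its lowest located minimum, unless something else is named. The calculation arrives at a barrier of 30.0 kcal/mol in electronic energy above the reactant at its lowest located minimum at ωB97M-V/def2-TZVP//B3LYP-D3(BJ)/def2-SVP in the gas phase. The blind forecast of 33.0 kcal/mol for the barrier in electronic energy above the reactant at its lowest located minimum at ωB97M-V/def2-TZVP//B3LYP-D3(BJ)/def2-SVP in the gas phase turned out 3.0 kcal/mol too high. Between the two ends of the step, the computed values yield a reaction energy that comes to 4.8 kcal/mol in electronic energy between the reactant and the product, each at its lowest located minimum at ωB97M-V/def2-TZVP//B3LYP-D3(BJ)/def2-SVP in the gas phase.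

Next comes the geometry of the hydrogen in flight. Take the bond to nitrogen: the optimised structure has H7-N6 at 1.34 Å at the transition state. The forecast of 1.30 Å for H7-N6 turned out 0.04 Å too short, which counts as a hit. On the carbon side, the same structure has H7-C7 at 1.40 Å. The forecast of 1.40 Å for H7-C7 turned out exactly right, which counts as a hit.

Now we can ask how far the bonds have come, and by bond order is meant the Wiberg bond order in the IAO basis, by charge the IAO charge, at B3LYP-D3(BJ)/def2-SVP. Around the hydrogen, the structure shows H7-N6 with a bond order of 0.43 at the transition state and H7-C7 with a bond order of 0.44. Along the chain come C7-C8 with a bond order of 1.36 and C2-C5 with a bond order of 1.39. Beside them stand C8-C2 with a bond order of 1.36 and C5-N6 with a bond order of 1.41.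

The charges deserve a look too. The migrating atom carries a charge of 0.17 e on H7 at the reactant end of the path and a charge of 0.23 e on H7 at the transition state. The nitrogen carries a charge of -0.27 e on N6 at the reactant end of the path and a charge of -0.26 e on N6 at the transition state. The methyl carbon carries a charge of -0.40 e on C7 at the reactant end of the path and a charge of -0.45 e on C7 at the transition state.

Finally, put the two bonds to H7 on one scale. H7-N6 has made 49% of its change in bond order, and H7-C7 has made 54% of its change in bond order. On average the two forming and breaking bonds stand at 51% of their change in bond order, with a synchronicity of 0.96 at the transition state. The blind forecast that the transition state would be central holds: the transition state is central.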